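Take the bonds in `C/[C:9](=[CH:7]/[C:2](C(F)(F)F)=[O:1])[O:5][C:3](=O)C1OCCO1>>C[C:9](/[CH:7]=[C:2](/C(F)(F)F)[O:1][C:3](=O)C1OCCO1)=[O:5]`: O1-C3 has to form and O5-C3 has to break. The acyl carbon C3 swaps one oxygen for the other: it is on O5, the oxygen on the carbon bearing the methyl group, and it ends on O1, the oxygen on the carbon bearing the trifluoromethyl group. The rest of the chain has to answer. C7-C9 drops to a single bond and C2-C7 rises to a double bond; O1-C2 drops to a single bond and C9-O5 rises to a double bond. The acyl group itself travels whole, with its five-membered ring holding two oxygens. What starts as a trifluoromethyl ketone ends as a methyl ketone.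

The step drawn here, read from left to right, is a 1,5-shift of an acyl group between the two oxygens of an enol ester of a 1,3-dicarbonyl compound.

When I am handed a barrier for a step like this, I want to know which barrier I am holding. How high is the saddle point between these two isomers? How far does that height move when the structures stay put and the method of calculating the energy changes? And which end of the path lies lower?

To fix terms, what follows is electronic energy at ωB97M-V/def2-TZVP on geometries from B3LYP-D3(BJ)/def2-SVP in the gas phase wherever nothing else is named, with each barrier counted from the reactant at its lowest located minimum. On that footing, the acyl shift faces a barrier in electronic energy above the reactant at its lowest located minimum at ωB97M-V/def2-TZVP//B3LYP-D3(BJ)/def2-SVP in the gas phase that comes to 14.9 kcal/mol.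

Now hold the structures still and change the method. The barrier in electronic energy above the reactant at its lowest located minimum in the gas phase, always with the saddle point and the minima on both sides as optimised at B3LYP-D3(BJ)/def2-SVP, comes to 10.6 kcal/mol at B3LYP-D3(BJ)/def2-SVP, 17.5 kcal/mol at M06-2X/def2-TZVP, 14.7 kcal/mol at ωB97X-D/6-311+G(d,p), 15.4 kcal/mol at ωB97X-D/def2-TZVP and 14.9 kcal/mol at ωB97M-V/def2-TZVP. Three of these can each be set against the level that supplied the geometries. One comparison stands alone. In electronic energy in the gas phase, the change from B3LYP-D3(BJ)/def2-SVP to M06-2X/def2-TZVP//B3LYP-D3(BJ)/def2-SVP raises the barrier, counted from the reactant at its lowest located minimum, by 6.9 kcal/mol. The next pair shares a functional and differs in basis set. In electronic energy in the gas phase, the change from B3LYP-D3(BJ)/def2-SVP to ωB97X-D/6-311+G(d,p)//B3LYP-D3(BJ)/def2-SVP raises the barrier, counted from the reactant at its lowest located minimum, by 4.2 kcal/mol. In electronic energy in the gas phase, the change from B3LYP-D3(BJ)/def2-SVP to ωB97X-D/def2-TZVP//B3LYP-D3(BJ)/def2-SVP raises the barrier, counted from the reactant at its lowest located minimum, by 4.8 kcal/mol.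

Last comes the question of where the step leads. The step has a -1.0 kcal/mol reaction energy in electronic energy between the minima at the two ends of the path at B3LYP-D3(BJ)/def2-SVP in the gas phase. The path also shows a -2.1 kcal/mol reaction energy in electronic energy between the minima at the two ends of the path at ωB97M-V/def2-TZVP//B3LYP-D3(BJ)/def2-SVP in the gas phase.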